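`C/[C:9](=[CH:7]/[C:3](C1CCCC1)=[O:6])[O:4][CH:1]=O`

The formyl carbon C1 sits on O4, and O4 sits on C9. C9 also bears the methyl group and is double-bonded to C7. C7 is joined to C3, which bears the cyclopentyl ring and the carbonyl oxygen O6. The step as drawn is `C/[C:9](=[CH:7]/[C:3](C1CCCC1)=[O:6])[O:4][CH:1]=O>>C[C:9](/[CH:7]=[C:3](/C1CCCC1)[O:6][CH:1]=O)=[O:4]`. As drawn, from left to right, this step is a 1,5-shift of an acyl group between the two oxygens of an enol ester of a 1,3-dicarbonyl compound. O6-C1 forms and O4-C1 breaks. C3-C7 rises to a double bond and C9-O4 rises to a double bond. O6-C3 drops to a single bond and C7-C9 drops to a single bond.

From the structures, the forecaster reasoned that the formyl group would slide from one oxygen to the other through a cyclic transition state. C1 would be briefly bound to both oxygens there. The two oxygens should be chemically very similar, so the forming and breaking bonds should be matched and should change together. The forecaster expected a single transition state with no plateau or hidden intermediate, so the path should run in one stage. The overall energy change should be small, so the transition state should lie midway, in a central position. The forecaster reasoned that the barrier would have to pay for a strong carbon-oxygen bond partly broken and for the rehybridization of C1. The small formyl group and a favourable geometry should keep that price in check.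

Barriers are counted from the minimum at the reactant end of the path; unless something else is named they are given in electronic energy, in the gas phase, at B3LYP-D3(BJ)/def2-SVP. By bond order is meant the Wiberg bond order in the IAO basis, by charge the IAO charge.

Where does the transition state lie? The transition state lies at 53% of the stretch of the path in which the bonds change. At C1 the bonds to follow are O6-C1 and O4-C1: 53% into the stretch of the path in which the bonds change, the electronic energy at B3LYP-D3(BJ)/def2-SVP in the gas phase stands at 9.2 kcal/mol above the minimum at the reactant end of the path; O6-C1 is 1.68 Å long (bond order 0.53), O4-C1 is 1.66 Å long (0.56). At the transition state, O6-C1 and O4-C1 are about equally far along. The blind forecast that the transition state would be central holds: judged by how far the bond changes have come, the transition state is central.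

The climb to this saddle point comes out as a 9.2 kcal/mol barrier in electronic energy above the minimum at the reactant end of the path at B3LYP-D3(BJ)/def2-SVP in the gas phase and a 10.1 kcal/mol barrier in electronic energy above the minimum at the reactant end of the path at ωB97M-V/def2-TZVP//B3LYP-D3(BJ)/def2-SVP in the gas phase. On its height, the blind forecast of 28.0 kcal/mol for the barrier in electronic energy above the minimum at the reactant end of the path at B3LYP-D3(BJ)/def2-SVP in the gas phase was 18.8 kcal/mol too high. For the sequence of the two bonds, the blind forecast that the two bonds would change together along the path is left without a verdict here. The forecast that the path would run in one stage holds: along the path the bonds change in one stage.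

Then, at O6-C1 and O4-C1, 98% into the stretch of the path in which the bonds change, the electronic energy at B3LYP-D3(BJ)/def2-SVP in the gas phase stands at 0.1 kcal/mol below the minimum at the reactant end of the path; O6-C1 is 1.39 Å long (bond order 0.95), O4-C1 is 2.35 Å long (0.07). At 98% of that stretch the path is not yet at its end: the energy there lies 2.0 kcal/mol above the minimum at the product end of the path. The calculation finds a reaction energy in electronic energy between the minima at the two ends of the path at B3LYP-D3(BJ)/def2-SVP in the gas phase that comes to -2.1 kcal/mol.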